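`O=[S:1]1(=O)[CH2:6][CH:8]=[CH:2][C@@H:5]1Cc1ccccc1>>O=[S:1]=O.c1ccc(C/[CH:5]=[CH:2]/[CH:8]=[CH2:6])cc1`

`O=[S:1]1(=O)[CH2:6][CH:8]=[CH:2][C@H:5]1c1ccc(Br)cc1>>O=[S:1]=O.Brc1ccc(/[CH:5]=[CH:2]/[CH:8]=[CH2:6])cc1`

As drawn, from left to right, either reaction is a cheletropic loss of sulfur dioxide from a 3-sulfolene to a diene.

One change separates the two structures: the group on C5. The benzyl member has a methylene on C5 that carries an unsubstituted phenyl ring; the 4-bromophenyl member has a phenyl ring bonded straight to C5, with bromine para to that attachment.

Each reactant is a five-membered cyclic sulfone with one double bond in the ring. Going round the ring: S1 with its two oxygens, the methylene carbon C6, the alkene carbons C8 and C2, then C5, which holds one hydrogen and the varied group and closes back onto S1.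

In both reactions two bonds break, C6-S1 and C5-S1, and no new connection between atoms appears. C8-C2 drops to a single bond; C6-C8 rises to a double bond; C2-C5 rises to a double bond.

The varied group sits directly on a reacting atom: C5 is an end of the breaking C5-S1 bond and of C2-C5. In the benzyl member the phenyl ring is one atom removed from C5; in the 4-bromophenyl member a ring carbon is the attached atom.

The products are sulfur dioxide, holding S1 and its two oxygens, and an open-chain diene running C6, C8, C2, C5, with the varied group on C5 and the C2-C5 double bond drawn trans.

No structure is optimised anew in the solvent model: the geometries are the gas-phase ones; the zero of both barriers is the reactant at its lowest located minimum; two barriers that lie 1.0 kcal/mol or less apart count as too close to call; all barriers here are electronic energies from one level, B3LYP-D3(BJ)/def2-SVP.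

The benzyl member's barrier stands at 19.4 kcal/mol and the 4-bromophenyl member's at 15.7 kcal/mol in the gas phase, a gap of 3.7 kcal/mol with the 4-bromophenyl member as the lower.

The benzyl member comes to a barrier of 19.7 kcal/mol in a conductor-like polarizable continuum model of toluene, the 4-bromophenyl member to one of 16.2 kcal/mol; the gap is 3.5 kcal/mol, and the lower barrier is the 4-bromophenyl member's.

Between the gas phase and the conductor-like model of toluene the two barriers move by +0.3 kcal/mol (the benzyl member) and +0.5 kcal/mol (the 4-bromophenyl member); with its sign, as the 4-bromophenyl member's barrier less the benzyl member's, the gap reads -3.7 kcal/mol and then -3.5 kcal/mol: a move of 0.2 kcal/mol.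

With 397 pairs of 293 reactions of this class counted, barriers move by 0.6 kcal/mol in the median, gaps by 0.4 kcal/mol, each taken without its sign; in eight of ten pairs the gap moves by 0.8 kcal/mol at most; counted over the 225 pairs whose gap is called in the gas phase: the same order in the conductor-like model of toluene in 197, the other order in none, too close to call in 28; this pair is among those counted.

When a further pair of the class is taken up, the gap in the gas phase stands for the gap in the conductor-like model of toluene, give or take 0.8 kcal/mol in eight cases of ten; a barrier by itself moves by 0.6 kcal/mol in the median, more than a gap (0.4 kcal/mol) but less than twice as far; the 0.8 kcal/mol comes from the spread of the gaps' moves and holds nothing of the error of the continuum model.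

This pair's own move of the gap, 0.2 kcal/mol, lies within the 0.8 kcal/mol of eight in ten; the order of the two holds, with the 4-bromophenyl member the lower in the gas phase as in the conductor-like model of toluene.

How often such an estimate holds was counted on some computed cases of the class; for further cases it may hold less often.

The gas-phase barriers are better taken from ωB97M-V/def2-TZVP, which on the same geometries gives 31.7 kcal/mol for the benzyl member and 29.4 kcal/mol for the 4-bromophenyl member.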